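The bonds to be made and broken go by their atom labels, and the reaction as drawn carries those labels: `C/[N+:3]([CH2-:7])=[CH:6]\[C:5](C)=O.N#CC[CH:2]=[CH2:9]>>C[N:3]1[CH2:7][C@H:2](CC#N)[CH2:9][C@@H:6]1[C:5](C)=O`. The step drawn here, read from left to right, is a 1,3-dipolar cycloaddition of an azomethine ylide to an alkene.

Two new bonds are needed: C6-C9 forms, and C7-C2 forms. The double bond C9-C2 drops to a single bond, and so does the double bond N3-C6. Neither molecule sheds an atom or a group, and no drawn bond breaks outright.

The azomethine ylide is `[CH2-:7]/[N+:3](C)=[CH:6]/[C:5](C)=O`. Its nitrogen, N3, carries a formal positive charge, a methyl group, a double bond to C6 and a single bond to C7. C7 is a methylene end with a formal negative charge, and the two formal charges cancel over the molecule as a whole. C6 bears one hydrogen and an acetyl group, attached through the carbonyl carbon C5, which also holds a methyl group and the carbonyl oxygen.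

The alkene is `[CH2:9]=[CH:2]CC#N`. C9 is its terminal carbon and bears two hydrogens. C2 bears one hydrogen and a cyanomethyl group, and the cyano group stands apart from the bonds that change. The acetyl-bearing end of the ylide meets the terminal carbon of the alkene, and the methylene end of the ylide meets the carbon with the cyanomethyl group.

The product, `C[C:5](=O)[C@H:6]1[CH2:9][C@@H:2](CC#N)[CH2:7][N:3]1C`, holds a new five-membered ring of N3, C7, C2, C9 and C6, with no formal charges. N3 is now a neutral ring nitrogen that keeps its methyl group. The acetyl group stands on C6 and the cyanomethyl group on C2, and each of these two carbons is drawn with a defined configuration.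

Electronic energies in the gas phase, barriers from the complex of the two partners; both levels on geometries from B3LYP-D3(BJ)/def2-SVP. At B3LYP-D3(BJ)/def2-SVP the saddle point lies 1.0 kcal/mol below the separated molecules and above the complex to which they first bind, 8.0 kcal/mol below them: the barriers here count from that complex. Keep basis-set superposition in mind: with a double-zeta basis, partners that sit close use each other's basis functions, so the complex and the saddle point both come out a few kcal/mol too low relative to the separated molecules. 7.0 kcal/mol at B3LYP-D3(BJ)/def2-SVP, 8.9 kcal/mol at B3LYP-D3(BJ)/def2-TZVP: this step's barrier moves by +1.9 kcal/mol between the two. Among the 308 steps of its class computed alike the median move is +1.4 kcal/mol; between +0.8 kcal/mol and +1.9 kcal/mol lie eight of ten: this step lies at the upper edge of that span. Add the class's median to a barrier at B3LYP-D3(BJ)/def2-SVP: in eight of ten or more of these steps the sum lay within 0.6 kcal/mol of the barrier at B3LYP-D3(BJ)/def2-TZVP; on a next step of the class allow for as much. This step's own sum, 8.4 kcal/mol, misses its barrier at B3LYP-D3(BJ)/def2-TZVP by 0.5 kcal/mol: within the allowance; without the median added the miss is 1.9 kcal/mol; this step is one of the 308 steps counted.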